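`O=[c:7]1[o:6][n:3][c:9](-[c:8]2ccc(-c3ccccc3)nc2)[o:4]1>>O=[C:7]=[O:6].c1ccc(-c2cc[c:8]([N:3]=[C:9]=[O:4])cn2)cc1`

`C[Si](C)(C)Oc1cc[c:8](-[c:9]2[n:3][o:6][c:7](=O)[o:4]2)cn1>>C[Si](C)(C)Oc1cc[c:8]([N:3]=[C:9]=[O:4])cn1.O=[C:7]=[O:6]`

The two reactions drawn here belong to one class: read from left to right, each is a loss of carbon dioxide from a dioxazolone to an isocyanate (the Lossen type).

The phenyl member and the trimethylsiloxy member share their reacting core: a five-membered ring of C7, O6, N3, C9 and O4, closed by the bond between O4 and C7. C7 carries a carbonyl oxygen outside the ring, and N3 and C9 are joined by a double bond. C9 is attached to C8, a carbon of a pyridine ring, and one ring carbon separates C8 from the pyridine nitrogen. In both reactions C8-N3 forms, and C8-C9, N3-O6 and C7-O4 break. C9-O4 rises to a double bond, and O6-C7 rises to a double bond. The pyridine ring stays intact throughout the drawn change.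

The one difference between the members is the group on the pyridine carbon para to C8, the carbon that is also bonded to the pyridine nitrogen. In the phenyl member this group is a benzene ring joined through one of its carbons. In the trimethylsiloxy member it is an oxygen bonded to a silicon atom that bears three methyl groups. The carbon carrying the group neither gains nor loses a bond in the reaction and is not next to an atom that does: three ring bonds separate it from C8 along either side of the pyridine. Each member gives carbon dioxide, made up of C7, O6 and the carbonyl oxygen, and a pyridine that carries the chain of N3, C9 and O4 on C8 as its isocyanate, with the changed group still in place.

The numbers compared are electronic energies at B3LYP-D3(BJ)/def2-SVP; a barrier means, for both members, the height above the reactant at its lowest located minimum; which barrier is the lower is said only for gaps over 1.0 kcal/mol; each structure is the one optimised in the gas phase, with the solvent model added by a single-point calculation.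

In the gas phase one finds a barrier of 42.1 kcal/mol for the phenyl member and of 41.3 kcal/mol for the trimethylsiloxy member: 0.8 kcal/mol apart, and so too close to call.

In a conductor-like polarizable continuum model of acetonitrile the barrier is 41.7 kcal/mol for the phenyl member and 40.5 kcal/mol for the trimethylsiloxy member; the trimethylsiloxy member's is the lower by 1.2 kcal/mol.

With the change of medium the phenyl member's barrier moves by -0.4 kcal/mol and the trimethylsiloxy member's by -0.8 kcal/mol; the gap between the two, counted as the trimethylsiloxy member's barrier less the phenyl member's, changes from -0.8 kcal/mol to -1.2 kcal/mol, by 0.4 kcal/mol.

Among 269 counted pairs that 190 reactions of the class form, the median size of a barrier's move is 0.7 kcal/mol, that of a gap's move 0.4 kcal/mol; 0.9 kcal/mol or less is the move of eight gaps in ten; taken over the 63 pairs whose gap is called in the gas phase: the same order in the conductor-like model of acetonitrile in 51, the other order in none, too close to call in 12; the class's count takes in this pair too.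

When a further pair of the class is taken up, take the gap in the gas phase as the estimate of the gap in the conductor-like model of acetonitrile, usually to within 0.9 kcal/mol; the barriers themselves move somewhat further: 0.7 kcal/mol in the median against 0.4 kcal/mol, less than twice as far; these numbers leave aside how near the continuum model comes to the truth.

Here the gap moves by 0.4 kcal/mol, which is within the allowance of 0.9 kcal/mol; and an order that cannot be called in the gas phase is called in the conductor-like model of acetonitrile: the lower barrier is the trimethylsiloxy member's.

How often such an estimate holds was counted on some computed cases of the class; for further cases it may hold less often.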